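Which bonds have to be made and which broken, label by label, in `COC(=O)[N-:9]/[N+:1](C)=[N:6]/C.C[C:5]#[CH:8]>>COC(=O)[N:9]1[N:1](C)[N:6](C)[CH:8]=[C:5]1C`? The step drawn here, read from left to right, is a 1,3-dipolar cycloaddition of an azimine to an alkyne. Two bonds form: N6-C8 and N9-C5. No bond breaks as drawn. N6-N1 drops to a single bond. C8-C5 is a triple bond on the left and a double bond on the right. N1-N9 is drawn as a single bond on both sides.

Now the molecules. The azimine `C/[N:6]=[N+:1](\C)[N-:9]C(=O)OC` is an open chain of three nitrogens: N9, N1 and N6. N9 is one end of the chain. It carries a formal negative charge and a methoxycarbonyl group, whose carbonyl carbon is bonded directly to N9. N1 is the middle nitrogen. It carries the formal positive charge and a methyl group, and it is double-bonded to N6. N6 is the other end of the chain, with a methyl group and no formal charge.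

The partner `[CH:8]#[C:5]C` is propyne. C5 is its internal alkyne carbon and bears a methyl group. C8 is the end carbon and bears one hydrogen. In the step as drawn, C8 bonds to N6, the methyl-bearing end of the chain, and C5 bonds to N9, the end with the methoxycarbonyl group.

New in the product `COC(=O)[N:9]1[C:5](C)=[CH:8][N:6](C)[N:1]1C` is a ring of five atoms: N9, N1, N6, C8 and C5. The formal charges on N9 and N1 are gone. N6 now has three single bonds, to N1, to C8 and to its methyl group. N9 now has its third single bond, to C5, and the carbon-carbon double bond between C8 and C5 lies in the ring.

Counted from the separated molecules: electronic energies, gas phase, geometries from B3LYP-D3(BJ)/def2-SVP throughout. This step's barrier is 12.4 kcal/mol at M06-2X/def2-TZVP and 12.3 kcal/mol at ωB97M-V/def2-TZVP: it moves by -0.1 kcal/mol. Eight of ten of the 279 steps of its class computed alike show a move between -1.7 kcal/mol and -0.3 kcal/mol, with a median of -0.9 kcal/mol: this step lies over the upper end of that span. A next step of this class computed alike: its barrier at M06-2X/def2-TZVP plus the class's median, give or take 0.8 kcal/mol, is what to expect at ωB97M-V/def2-TZVP: it held in eight of ten or more of these steps. On this step itself 12.4 kcal/mol with the median added gives 11.5 kcal/mol, 0.8 kcal/mol from the 12.3 kcal/mol at ωB97M-V/def2-TZVP: within that allowance; the allowance is the longer of the span's two sides, so a step beyond the span's nearer end can still lie within the allowance; with nothing added the two barriers lie 0.1 kcal/mol apart; this step is itself among the 279 steps counted.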